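Student: My notes quote several different values for the barrier of this hydrogen shift; which one is "the barrier"?

Tutor: Start with the structures. The reactant `Clc1ccc([C@@H:8]2C[CH:9]=[CH:7][CH:1]=[CH:2]2)cc1` has a six-membered ring in which C8 is a saturated carbon. C8 bears the chlorophenyl group and the hydrogen H8, and it is joined to C2. From C2 a diene runs through C1 and C7 to C9. In the product `Clc1ccc([C:8]2=[CH:2][CH:1]=[CH:7][CH2:9]C2)cc1` the hydrogen stands on C9. H8-C8 breaks and H8-C9 forms. C8-C2 rises to a double bond, C2-C1 drops to a single bond, C1-C7 rises to a double bond, and C7-C9 drops to a single bond.

A forecaster who saw only these structures expected an intrinsically demanding climb, since the hydrogen would have to be stretched away from one carbon and bridge to another that should not lie close by. The forecaster reasoned that the leaving hydrogen is both allylic and benzylic, so that the aryl group should ease the breaking of its bond. It thought that the chlorine is too remote to matter. For the reaction energy, the forecaster argued that the aryl ring would become conjugated with the diene in the product, so the product should be the more stable side.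

Now a convention is needed: unless something else is named, an energy here is an electronic energy at ωB97M-V/def2-TZVP on geometries from B3LYP-D3(BJ)/def2-SVP in the gas phase, and a barrier is counted from the reactant at its lowest located minimum. For this saddle point the calculation gives a barrier in electronic energy above the reactant at its lowest located minimum at ωB97M-V/def2-TZVP//B3LYP-D3(BJ)/def2-SVP in the gas phase that comes to 41.0 kcal/mol. The blind forecast of 37.0 kcal/mol for the barrier in electronic energy above the reactant at its lowest located minimum at ωB97M-V/def2-TZVP//B3LYP-D3(BJ)/def2-SVP in the gas phase came out 4.0 kcal/mol too low. On the balance of the two sides, the blind forecast of -4.0 kcal/mol for the reaction energy in electronic energy between the separate, relaxed molecules of the two sides at ωB97M-V/def2-TZVP//B3LYP-D3(BJ)/def2-SVP in the gas phase came out 0.5 kcal/mol too low, which counts as a hit.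

That was the bare electronic energy, and your other values come from the other kinds of energy. With the vibrational ground level included, going from electronic energy to electronic energy with zero-point energy at B3LYP-D3(BJ)/def2-SVP in the gas phase lowers the barrier, counted from the reactant at its lowest located minimum, by 3.4 kcal/mol. The enthalpy of activation is the difference in heat content between saddle point and reactant, thermal terms included. Here one finds a barrier in enthalpy above the reactant at its lowest located minimum at ωB97M-V/def2-TZVP//B3LYP-D3(BJ)/def2-SVP in the gas phase that comes to 37.3 kcal/mol. The next kind is the free energy, with a barrier in free energy (harmonic, 1 atm) above the reactant at its lowest located minimum at ωB97M-V/def2-TZVP//B3LYP-D3(BJ)/def2-SVP in the gas phase that comes to 38.1 kcal/mol. Treating the low modes after Grimme leads to a barrier in free energy (low modes after Grimme, 1 atm) above the reactant at its lowest located minimum at ωB97M-V/def2-TZVP//B3LYP-D3(BJ)/def2-SVP in the gas phase that comes to 37.9 kcal/mol. With the other standard state the same treatment yields a barrier in free energy (low modes after Grimme, 1 M) above the reactant at its lowest located minimum at ωB97M-V/def2-TZVP//B3LYP-D3(BJ)/def2-SVP in the gas phase that comes to 37.9 kcal/mol.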